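Notes to self on `Cl/[CH:5]=[CH:7]\[CH:3]=[CH2:9].COC(=O)[C:8](CO)=[CH2:2]>>COC(=O)[C@@:8]1(CO)[C@H:5](Cl)[CH:7]=[CH:3][CH2:9][CH2:2]1`. Start with what sits on the reacting atoms. In the diene `[CH2:9]=[CH:3]/[CH:7]=[CH:5]\Cl`, C5 carries the chlorine and C9 is a plain methylene end. In the alkene `[CH2:2]=[C:8](CO)C(=O)OC`, C8 carries both the ester group and the hydroxymethyl group, and C2 is again a plain methylene end. The new bonds are C9-C2 and C5-C8. Inside the diene, C9-C3 and C7-C5 each drop to a single bond, C3-C7 rises to a double bond, and C2-C8 drops to a single bond. The reacting atoms form a ring of six atoms at the transition state, which is endo.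

Before any number, the blind reasoning. The forecaster reasoned that the ester group on the alkene should speed the reaction up. It thought that the carbon becoming quaternary next to the chlorine-bearing carbon would push the barrier somewhat above what it assumed for related pairs. For the reaction energy, the forecaster argued that trading pi bonds for sigma bonds should release a lot of energy, and it expected the new ring and the packed quaternary carbon to take some of that back.

Now the convention: unless something else is named, an energy here is an electronic energy at ωB97M-V/def2-TZVP on geometries from B3LYP-D3(BJ)/def2-SVP in the gas phase, and a barrier is counted from the separated molecules. In the calculation the saddle point stands at a barrier of 24.4 kcal/mol in electronic energy above the separated molecules at ωB97M-V/def2-TZVP//B3LYP-D3(BJ)/def2-SVP in the gas phase. On the height of that climb, the blind forecast of 24.0 kcal/mol for the barrier in electronic energy above the separated molecules at ωB97M-V/def2-TZVP//B3LYP-D3(BJ)/def2-SVP in the gas phase came out 0.4 kcal/mol too low, which counts as a hit. The blind forecast of -35.0 kcal/mol for the reaction energy in electronic energy between the separate, relaxed molecules of the two sides at ωB97M-V/def2-TZVP//B3LYP-D3(BJ)/def2-SVP in the gas phase came out 10.8 kcal/mol too high.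

Same geometries, other levels: the barrier in electronic energy above the separated molecules in the gas phase, always with the saddle point and the minima on both sides as optimised at B3LYP-D3(BJ)/def2-SVP, comes to 16.7 kcal/mol at B3LYP-D3(BJ)/def2-SVP, 21.6 kcal/mol at B3LYP-D3(BJ)/def2-TZVP, 15.3 kcal/mol at PBE0-D3(BJ)/def2-SVP, 23.8 kcal/mol at ωB97X-D/6-311+G(d,p) and 24.4 kcal/mol at ωB97M-V/def2-TZVP. Against the geometry's own level, in electronic energy in the gas phase, the change from B3LYP-D3(BJ)/def2-SVP to B3LYP-D3(BJ)/def2-TZVP//B3LYP-D3(BJ)/def2-SVP raises the barrier, counted from the separated molecules, by 5.0 kcal/mol. With the other functional in the small basis, in electronic energy in the gas phase, the change from B3LYP-D3(BJ)/def2-SVP to PBE0-D3(BJ)/def2-SVP//B3LYP-D3(BJ)/def2-SVP lowers the barrier, counted from the separated molecules, by 1.4 kcal/mol. Third, in electronic energy in the gas phase, the change from B3LYP-D3(BJ)/def2-SVP to ωB97X-D/6-311+G(d,p)//B3LYP-D3(BJ)/def2-SVP raises the barrier, counted from the separated molecules, by 7.1 kcal/mol.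

Solvent models come at the end of these notes. For acetonitrile, going from the gas phase to a conductor-like polarizable continuum model of acetonitrile at B3LYP-D3(BJ)/def2-SVP, in electronic energy, moves the barrier, counted from the separated molecules, by 0.1 kcal/mol, which counts as about the same, and going from the gas phase to the SMD (solvation model based on density) continuum model of acetonitrile at B3LYP-D3(BJ)/def2-SVP, in electronic energy, moves the barrier, counted from the separated molecules, by 0.3 kcal/mol, which counts as about the same. For toluene, going from the gas phase to a conductor-like polarizable continuum model of toluene at B3LYP-D3(BJ)/def2-SVP, in electronic energy, moves the barrier, counted from the separated molecules, by 0.0 kcal/mol, which counts as about the same, and going from the gas phase to the SMD (solvation model based on density) continuum model of toluene at B3LYP-D3(BJ)/def2-SVP, in electronic energy, moves the barrier, counted from the separated molecules, by 0.2 kcal/mol, which counts as about the same.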